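Which frontier orbitals face each other when these two molecules meet? Partner A is `O=[C:9]=[C:1](Cl)Cl`, which bears C1 and C9, and partner B is `C[C:6]#[C:8]Cc1ccccc1`, which bears C6 and C8. In the calculation, partner A has the HOMO of partner A at -6.5 eV at B3LYP-D3(BJ)/def2-SVP and the LUMO of partner A at -2.6 eV at B3LYP-D3(BJ)/def2-SVP. Partner B has the HOMO of partner B at -6.6 eV at B3LYP-D3(BJ)/def2-SVP and the LUMO of partner B at -0.3 eV at B3LYP-D3(BJ)/def2-SVP. Which filled orbital and which empty orbital make the closer pair? The gap from the HOMO of partner A to the LUMO of partner B at B3LYP-D3(BJ)/def2-SVP, 6.2 eV, is larger than the gap from the HOMO of partner B to the LUMO of partner A at B3LYP-D3(BJ)/def2-SVP, 4.0 eV.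

What do the structures ask of these orbitals? The step as drawn is `O=[C:9]=[C:1](Cl)Cl.C[C:6]#[C:8]Cc1ccccc1>>C[C:6]1=[C:8](Cc2ccccc2)[C:1](Cl)(Cl)[C:9]1=O`. The step drawn here, read from left to right, is a [2+2] cycloaddition of a ketene with an alkyne to a cyclobutenone.

In partner A, C9 bears the oxygen and is double bonded to C1, which bears two chlorine atoms. In partner B, a triple bond joins C6, which bears a methyl group, to C8, which bears a benzyl group. Two bonds have to form: C1-C8 and C9-C6. C1-C9 drops to a single bond, and C6-C8 drops to a double bond. Do the two new bonds take shape at one pace, or does one of them run on alone?

How long are they at the saddle point? This structure, with a single imaginary frequency of 181i cm-1, has 2.77 Å for C1-C8 and 1.76 Å for C9-C6 at the transition state. The path closes with C1-C8 at 1.51 Å at the product end of the path and C9-C6 at 1.49 Å.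

For the next question, by bond order is meant the Wiberg bond order in the IAO basis, by charge the IAO charge, at B3LYP-D3(BJ)/def2-SVP. How far has each bond come? The saddle point has a bond order of 0.53 for C9-C6 at the transition state and a bond order of 0.10 for C1-C8. Put as progress, C9-C6 has made 52% of its change in bond order, while C1-C8 has made 10% of its change in bond order. At the transition state, C1-C8 is less advanced than C9-C6. The motion across the saddle point tells the same bonds apart: of the stretching of the two forming bonds in the imaginary mode, C9-C6 makes up 95%.

And the two multiple bonds of the starting molecules? At the saddle point they stand at a bond order of 1.43 for C1-C9 at the transition state and a bond order of 2.24 for C6-C8.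

Where on the path does this point lie? On average the two forming bonds stand at 31% of their change in bond order, and this is an early transition state.

Which partner gives electrons on the way there? Partner B has given up 0.34 e of charge at the transition state, and partner A has taken up 0.34 e of charge at the transition state.

How high is the pass, and where does the step end? Unless the sentence names something else, read every energy as electronic energy at ωB97M-V/def2-TZVP on geometries from B3LYP-D3(BJ)/def2-SVP in the gas phase and every barrier as measured from the complex of the two partners. The climb comes out as an 18.0 kcal/mol barrier at ωB97M-V/def2-TZVP//B3LYP-D3(BJ)/def2-SVP in the gas phase, in electronic energy, above the complex of the two partners. The path ends with a -52.6 kcal/mol reaction energy at ωB97M-V/def2-TZVP//B3LYP-D3(BJ)/def2-SVP in the gas phase, in electronic energy, between the minima at the two ends of the path.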